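`[CH:7]#[N+:4][O-:8].O=C1CCC[CH:5]=[C:9]1Cl`

Five atoms carry every change of bonding in this step: C7, N4 and O8 of `[CH:7]#[N+:4][O-:8]`, and C9 and C5 of `O=C1CCC[CH:5]=[C:9]1Cl`. At the saddle point these reacting atoms form a ring of five. The whole step reads `[CH:7]#[N+:4][O-:8].O=C1CCC[CH:5]=[C:9]1Cl>>O=C1CCC[C@@H:5]2[O:8][N:4]=[CH:7][C@:9]12Cl`.

The drawn structures tell what has to happen. In the three-atom partner, C7 is a terminal carbon bearing one hydrogen and is triply bonded to N4, which has a formal positive charge; O8 has the formal negative charge. In the cyclohexenone, C9 bears the chlorine and stands next to the carbonyl carbon, while C5 bears one hydrogen and continues into the chain of methylene groups. Two new bonds are made: C7-C9 forms, and O8-C5 forms. C9-C5 drops to a single bond. The triple bond between C7 and N4 is drawn as a double bond in the product `O=C1CCC[C@@H]2ON=C[C@]12Cl`, where a new five-membered ring shares one edge with the six-membered carbocycle. Both carbons of that shared edge are stereocentres in the product.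

The saddle point and the minima on both sides of it were optimised at B3LYP-D3(BJ)/def2-SVP in the gas phase. Every other level discussed below enters as a single-point energy on those structures. A convention for the energies is needed at this point: what follows is electronic energy at B3LYP-D3(BJ)/def2-SVP in the gas phase wherever nothing else is named, with each barrier counted from the separated molecules.

What remains open is a matter of numbers alone. How far does the barrier of this one step differ when another level is applied to the same structures? In which direction does each change of level act, and by how much?

The shifts are taken in turn, beginning with the level that differs from the geometry's own only in its name's dispersion label. Here, in electronic energy in the gas phase, the change from B3LYP-D3(BJ)/def2-SVP to B3LYP/def2-SVP//B3LYP-D3(BJ)/def2-SVP raises the barrier, counted from the separated molecules, by 7.6 kcal/mol. A second level keeps the basis set and the dispersion label but has another functional in its name; in electronic energy in the gas phase, the change from B3LYP-D3(BJ)/def2-SVP to PBE0-D3(BJ)/def2-SVP//B3LYP-D3(BJ)/def2-SVP moves the barrier, counted from the separated molecules, by 0.1 kcal/mol, which counts as about the same. The third level differs in both functional and basis set, and in electronic energy in the gas phase, the change from B3LYP-D3(BJ)/def2-SVP to ωB97M-V/def2-TZVP//B3LYP-D3(BJ)/def2-SVP raises the barrier, counted from the separated molecules, by 3.7 kcal/mol.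

These three statements concern this saddle point only, and they carry no verdict on which value is the right one. What are the barriers themselves, in the same order of levels? As the calculations have it, the barrier in electronic energy above the separated molecules in the gas phase, always with the saddle point and the minima on both sides as optimised at B3LYP-D3(BJ)/def2-SVP, comes to 9.8 kcal/mol at B3LYP-D3(BJ)/def2-SVP, 17.5 kcal/mol at B3LYP/def2-SVP, 9.7 kcal/mol at PBE0-D3(BJ)/def2-SVP and 13.5 kcal/mol at ωB97M-V/def2-TZVP.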